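How high is the barrier for this step? We go to the board and draw it, a copper hydride complex with its alkene held side-on: `[CuH:1]<-1<-2(<-[CH2:2]=[CH:3]1CC(NCC[C@@H]1C[C@H](c3ccccc3)Cc3c1cc(cc3)OC)=O)<-[P](C)(C)CC[P]2(C)C>>[Cu:1]<-1([CH2:2][CH2:3]CC(=O)NCC[C@H]2c3cc(OC)ccc3C[C@@H](c3ccccc3)C2)<-[P](CC[P]1(C)C)(C)C`. At the start Cu1 holds bis(dimethylphosphino)ethane. With Cu1 this ligand closes a five-membered ring, and we see it unchanged on both sides of the drawing. Cu1 also carries H1 and the alkene C2-C3. C2 is the end carbon, with two hydrogens. C3 is the inner carbon, and it bears a chain that runs through an amide to a fused pair of six-membered rings, one aromatic with a methoxy group, the other saturated with a phenyl group. The step is the shift of a hydride from copper to the inner carbon of a bound alkene. By the drawing, C3-H1 forms, and Cu1-H1 and Cu1-C3 break. On the right of the drawing, Cu1 holds C2 and both phosphorus atoms, and C3 has become a methylene group inside the chain.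

Now we list what the drawing leaves open. Which way round does the addition run, and who settled that? The drawing set the direction of addition, the calculation did not find it, and the direction that puts Cu1 on C3 is not covered here. Does the amide or either aromatic ring get a turn? No other reactive group of the molecule was examined. What spin state do we assign? The complex was treated as a singlet throughout. Before we write any values on the board, we note their origin. Coordinates and energies are those of a neural network potential named OrbMol v2; the potential was trained to reproduce ωB97M-V/def2-TZVPD, and a small network, taught at that level on copper hydride insertions that leave copper on the inner carbon and on like steps at other metals, but on none that leave copper on the end carbon, corrected both geometries and energies.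

We begin with the copper contacts, following H1 and C3 as we leave the start. Cu1-H1 moves from 1.58 Å at the start to 1.64 Å at the saddle point, and Cu1-C3 goes from 2.18 Å at the start to 2.12 Å in the transition state. What does the moving hydrogen do at the top of the path? At the transition state C3-H1 comes to 1.60 Å. What happens to the alkene itself? At the start C3-C2 is 1.36 Å, at the transition state 1.43 Å. Bond lengths at the end are not given, as too few were checked.

Now we come back to our opening question. Gas-phase electronic energy is meant, counted from the first minimum. The path climbs to a saddle point 10.6 kcal/mol above the start. The path started from one starting conformer. The end lies 18.1 kcal/mol below the start, and the climb from there takes 28.7 kcal/mol for the reverse step. We add one note beside these values on the board. Zero-point energy is not part of the electronic energies, and a hydrogen moves in this step.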